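`O=[C:9]1[CH2:6][C@@:8](C2CCCC2)(C(F)(F)F)[O:1]1`

The reactant carries two groups on C8, a cyclopentyl group and a trifluoromethyl group, and the neighbouring C6 is a methylene carbon: `O=[C:9]1[CH2:6][C@@:8](C2CCCC2)(C(F)(F)F)[O:1]1>>O=[C:9]=[CH2:6].FC(F)(F)[C:8](C1CCCC1)=[O:1]`. As drawn, from left to right, this step is a [2+2] cycloreversion of a beta-lactone to a ketene and a carbonyl compound. The reactant holds a four-membered ring of three carbons and one oxygen. Around that ring the atoms run C9, C6, C8, O1 and back to C9. C9 is the lactone carbonyl carbon: it bears the exocyclic oxygen by a double bond and is singly bonded to C6 and to the ring oxygen O1. C6 bears two hydrogens and joins C9 to C8. C8 bears no hydrogen: its four neighbours are C6, O1, the trifluoromethyl carbon and a carbon of the cyclopentyl ring, and the drawing fixes it as a stereocentre. O1 has two bonds, one to C8 and one to C9. No atom carries a formal charge. All four bonds of the lactone ring take part in the step: C6-C8 breaks, O1-C9 breaks, C6-C9 rises to a double bond, and C8-O1 rises to a double bond. The two bonds that break share no atom. No bond forms between atoms that were unbonded in the reactant. The exocyclic oxygen on C9, the hydrogens on C6, the cyclopentyl group and the trifluoromethyl group stay on their carbons. The products are two neutral molecules: in ketene, C9 now bears two double bonds, one to C6 and one to its oxygen; in the ketone, C8 now bears O1 by a double bond, and the stereocentre at C8 is gone. In this class one molecule passes through the saddle point; level, geometries and harmonic frequencies: B3LYP-D3(BJ)/def2-SVP; an ideal gas, 298.15 K, 1 atm; barriers count from the reactant at its lowest located minimum. A Gibbs free energy of activation adds to the electronic barrier the changes in zero-point energy, thermal enthalpy and, times minus the temperature, entropy. The barrier goes from 54.3 kcal/mol in electronic energy to 50.6 kcal/mol in free energy: by -3.7 kcal/mol. By itself the entropy term is -1.0 kcal/mol: on one molecule's way to the saddle point, translation and nearly all rotation stay as they were. Over 166 counted reactions of the class: a median of -3.4 kcal/mol, -4.2 kcal/mol to -2.7 kcal/mol for four in five; here it lies inside that range. A margin of 0.8 kcal/mol around the electronic barrier less 3.4 kcal/mol took in at least four in five of these reactions: keep it for a further reaction. Here: 54.3 kcal/mol less 3.4 kcal/mol leaves 50.9 kcal/mol, against 50.6 kcal/mol computed: 0.3 kcal/mol apart, inside the margin.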